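`[Pd+:5](<-[OH:1][B-:4](O)([c:6]1ccc(cc1)F)O)([c:3]1c2c(ncn1)ncn2[C@H]1COc2c(cccc2)CO1)<-[P:2](C(C)(C)C)(C(C)(C)C)C`

Palladium Pd5 carries three groups you can read at once: the phosphine through P2, the purine ring through C3, and the aryl borate through O1. B4 holds O1, a pair of hydroxy groups and a fluorophenyl ring attached through C6. Here is the step. `[Pd+:5](<-[OH:1][B-:4](O)([c:6]1ccc(cc1)F)O)([c:3]1c2c(ncn1)ncn2[C@H]1COc2c(cccc2)CO1)<-[P:2](C(C)(C)C)(C(C)(C)C)C>>[Pd:5]([c:3]1c2c(ncn2[C@@H]2OCc3ccccc3OC2)ncn1)(<-[OH:1][B:4](O)O)(<-[P:2](C(C)(C)C)(C)C(C)(C)C)[c:6]1ccc(F)cc1` Which phosphine is it? P2 belongs to di-tert-butylmethylphosphine. What happens here? What happens here is a transmetalation from boron to palladium. Pd5-C6 forms and C6-B4 breaks. This is one step of the cycle, from a complex treated as already formed. Where does the aryl carbon begin? C6 already touches Pd5 at the start, though the drawing shows no bond between the two. Both geometries and energies come from the neural network potential OrbMol v2.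

A forecaster saw only the drawing and reasoned from it. The forecaster took the cationic palladium, held by the electron-rich phosphine and the electron-poor purinyl carbon, to be a strong electrophile, and saw in Pd5, O1, B4 and C6 a pre-organised four-membered ring that needed little reorganisation. The negative charge on boron made the aryl group nucleophilic, the fluorine took little of that away, and the path looked mainly like a slide of C6 from boron to palladium, even with the strong donor opposite C6. The barrier seemed modest to the forecaster, lowered by the pre-contact, yet real because the bond from C6 to B4 had to stretch and boron had to flatten. The product, a neutral diaryl palladium holding boric acid as a weak oxygen donor opposite C3, looked clearly downhill, as the separated charges were quenched and a strong new bond to the aryl group formed. The forecaster placed the saddle point fairly early to central, with the forming bond only somewhat longer than in the product and the breaking bond stretched part of the way.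

What did the calculation find? Values are gas-phase electronic energy, measured from the starting form. It gives a saddle point 11.7 kcal/mol above the start. The path was followed from a single starting conformer. On the barrier the forecaster offered 10.0 kcal/mol, which is 1.7 kcal/mol too low. The second minimum sits 7.4 kcal/mol below the first. You can also read 19.1 kcal/mol for the reverse step. On the end minus the start the forecaster named -14.0 kcal/mol, which is 6.6 kcal/mol too low. The potential aims to copy ωB97M-V with def2-TZVPD.

What does the saddle point look like? At the saddle point C6 stands opposite P2, and O1 opposite C3. The angle P2-Pd5-C6 is 171° at the transition state and 174° at the end. What happens to the ring of Pd5, O1, B4 and C6? The angle C6-Pd5-O1 runs from 67° at the start to 77° at the saddle and to 88° at the end. How firmly does O1 stay on the metal? Pd5-O1 is 2.14 Å at the start and 2.16 Å in the transition structure. And how does boron respond? B4-O1 moves from 1.55 Å at the start to 1.48 Å at the saddle point and to 1.40 Å at the end. The sum of the three oxygen-boron-oxygen angles at B4 goes from 328° at the start to 344° at the saddle and to 360° at the end. Now turn to the two bonds of the step. Pd5-C6 measures 2.14 Å in the transition structure, against 2.34 Å at the start and 2.05 Å at the end. On the forming bond at the saddle point the forecaster offered 2.20 Å, which is 0.06 Å too long. C6-B4 goes from 1.65 Å at the start to 2.03 Å in the transition structure. The guess of 1.85 Å for the breaking bond at the saddle point ended up 0.18 Å too short.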